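Exam question: how high is the barrier of the step below, and what becomes of that number as the kind of energy is varied?

Start with the structures. In `[CH:8]#[N+:4][NH-:3]`, C8 carries one hydrogen and is joined by a triple bond to N4, which bears a formal positive charge; N4 is bonded to N3, which carries one hydrogen and a formal negative charge. In `C[N:1]=[CH2:9]`, N1 carries a methyl group and is joined by a double bond to C9, a methylene end. The step as drawn is `[CH:8]#[N+:4][NH-:3].C[N:1]=[CH2:9]>>C[N:1]1[CH:8]=[N:4][NH:3][CH2:9]1`.

The step drawn here, read from left to right, is a 1,3-dipolar cycloaddition of a nitrile imine to an imine.

Two bonds form, C8-N1 and N3-C9. N1-C9 drops to a single bond, and C8-N4 is drawn as a double bond in the product. The product `CN1C=NNC1` contains a ring of five atoms and carries no formal charges.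

How high does the saddle point between these two ends stand? What does each term added to the bare energy do to that height? Where does the product lie relative to the start?

Barriers are counted from the separated molecules; unless something else is named they are given in electronic energy, in the gas phase, at ωB97M-V/def2-TZVP//B3LYP-D3(BJ)/def2-SVP. For the bare saddle point the calculation gives a 5.7 kcal/mol barrier in electronic energy above the separated molecules at ωB97M-V/def2-TZVP//B3LYP-D3(BJ)/def2-SVP in the gas phase.

Zero-point energy is the vibrational energy that a molecule retains in its lowest vibrational state. Once this term is included, the step has a 7.5 kcal/mol barrier in electronic energy with zero-point energy above the separated molecules at ωB97M-V/def2-TZVP//B3LYP-D3(BJ)/def2-SVP in the gas phase. The shift can also be stated on its own: going from electronic energy to electronic energy with zero-point energy at B3LYP-D3(BJ)/def2-SVP in the gas phase raises the barrier, counted from the separated molecules, by 1.8 kcal/mol.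

Enthalpy is the next kind of energy, and here the step has a 6.7 kcal/mol barrier in enthalpy above the separated molecules at ωB97M-V/def2-TZVP//B3LYP-D3(BJ)/def2-SVP in the gas phase.

Free energy comes after it, with an 18.2 kcal/mol barrier in free energy (harmonic, 1 atm) above the separated molecules at ωB97M-V/def2-TZVP//B3LYP-D3(BJ)/def2-SVP in the gas phase. As a shift, going from electronic energy to free energy (harmonic, 1 atm) at B3LYP-D3(BJ)/def2-SVP in the gas phase raises the barrier, counted from the separated molecules, by 12.5 kcal/mol.

What happens when the low modes are treated differently? The treatment after Grimme gives an 18.5 kcal/mol barrier in free energy (low modes after Grimme, 1 atm) above the separated molecules at ωB97M-V/def2-TZVP//B3LYP-D3(BJ)/def2-SVP in the gas phase.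

The standard state is the remaining choice. With the harmonic treatment, the step then has a 16.3 kcal/mol barrier in free energy (harmonic, 1 M) above the separated molecules at ωB97M-V/def2-TZVP//B3LYP-D3(BJ)/def2-SVP in the gas phase. With the low modes after Grimme, it has a 16.6 kcal/mol barrier in free energy (low modes after Grimme, 1 M) above the separated molecules at ωB97M-V/def2-TZVP//B3LYP-D3(BJ)/def2-SVP in the gas phase.

Where does the step lead? It has a reaction energy of -58.7 kcal/mol in electronic energy between the minima at the two ends of the path at ωB97M-V/def2-TZVP//B3LYP-D3(BJ)/def2-SVP in the gas phase. It also has a reaction energy of -52.4 kcal/mol in electronic energy between the minima at the two ends of the path at B3LYP-D3(BJ)/def2-SVP in the gas phase.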